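Look at the two partners as drawn. The dienophile `[CH2:8]=[C:1](Cl)C=O` carries both a chlorine and a formyl group on C1, and its other alkene carbon, C8, is a bare methylene end. Now take a diene, say `[CH2:3]=[CH:5][C:4](=[CH2:6])OC(C)=O`, the acetoxy member. C3 and C6 are its methylene ends, C4 stands next to C6 and bears the group that varies, and C5 links C4 to C3.

What happens in every member? C3-C8 forms and C6-C1 forms, and the reacting atoms make a ring of six atoms at the transition state. C3-C5, C4-C6 and C8-C1 each drop to a single bond, and C5-C4 rises to a double bond. For the acetoxy member, the whole change reads `CC(=O)O[C:4]([CH:5]=[CH2:3])=[CH2:6].O=C[C:1](Cl)=[CH2:8]>>CC(=O)O[C:4]1=[CH:5][CH2:3][CH2:8][C@@:1](Cl)(C=O)[CH2:6]1`.

What differs? The group on C4, right beside a reacting carbon. Sort the members by the atom bound to C4. You have carbon in the methyl, ethyl, cyclopropyl and trifluoromethyl members, oxygen in the acetoxy and methoxy members, a halogen in the fluoro, chloro and bromo members, and sulfur in the methylsulfonyl member.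

What ranking might you draw from the structures alone? The forecaster reasoned that the dienophile stays the same, so the ranking should turn on how the group on C4 changes the electron richness of the diene. The forecaster reasoned that pushing density into the diene should lower the barrier and that withdrawing it should raise the barrier. The methoxy member should have the lowest barrier as the strongest pi donor. The cyclopropyl member should come next, donating through its bent bonds. The acetoxy member should be third because its lone pair would be shared with the ester carbonyl. The methyl member should come next, with the ethyl member just behind it. Bromo, chloro and fluoro should follow in that order, and fluoro should be the most deactivating of the three. The forecaster expected the methylsulfonyl and trifluoromethyl members to give the highest barriers, with the trifluoromethyl member at the very top.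

Now to the calculation. Unless something else is named, an energy here is an electronic energy at ωB97M-V/def2-TZVP on geometries from B3LYP-D3(BJ)/def2-SVP in the gas phase, and a barrier is counted from the separated molecules. The blind forecast that the barriers would rise in the order the methoxy member, the cyclopropyl member, the acetoxy member, the methyl member, the ethyl member, the bromo member, the chloro member, the fluoro member, the methylsulfonyl member and the trifluoromethyl member does not hold: in rising order of the barrier in electronic energy above the separated molecules at ωB97M-V/def2-TZVP//B3LYP-D3(BJ)/def2-SVP in the gas phase: the methylsulfonyl member, 13.0 kcal/mol; the acetoxy member, 14.3 kcal/mol, and the ethyl member, 14.7 kcal/mol, and the cyclopropyl member, 14.8 kcal/mol, and the trifluoromethyl member, 15.0 kcal/mol, and the methyl member, 15.1 kcal/mol, about the same; the bromo member, 16.4 kcal/mol, and the chloro member, 16.6 kcal/mol, and the methoxy member, 16.8 kcal/mol, and the fluoro member, 17.2 kcal/mol, about the same. Across the series you are looking at a range of 4.2 kcal/mol between the lowest and the highest value of the barrier in electronic energy above the separated molecules at ωB97M-V/def2-TZVP//B3LYP-D3(BJ)/def2-SVP in the gas phase in the series.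

Where on the path do these saddle points sit? By bond order is meant the Wiberg bond order in the IAO basis, by charge the IAO charge, at B3LYP-D3(BJ)/def2-SVP. The transition state is early in all ten members. Set two members side by side. C3-C8 has made 51% of its change in bond order at the transition state of the methoxy member, and C6-C1 has made 17% of its change in bond order. C3-C8 has made 46% of its change in bond order at the transition state of the trifluoromethyl member, and C6-C1 has made 20% of its change in bond order. The optimised structures have a C3-C8 distance of 1.97 Å at the transition state of the methoxy member and a C3-C8 distance of 2.05 Å at the transition state of the trifluoromethyl member.

Next, follow one atom through all ten members: C6, the methylene end beside C4. Among the first three groups bound through carbon, the calculation has C6 with a charge of -0.26 e at the transition state of the methyl member, C6 with a charge of -0.26 e at the transition state of the ethyl member and C6 with a charge of -0.27 e at the transition state of the cyclopropyl member. The fourth such group gives C6 with a charge of -0.25 e at the transition state of the trifluoromethyl member, and the group bound through sulfur gives C6 with a charge of -0.24 e at the transition state of the methylsulfonyl member. The halogens give C6 with a charge of -0.31 e at the transition state of the fluoro member, C6 with a charge of -0.27 e at the transition state of the chloro member and C6 with a charge of -0.27 e at the transition state of the bromo member. The two groups bound through oxygen give C6 with a charge of -0.29 e at the transition state of the acetoxy member and C6 with a charge of -0.34 e at the transition state of the methoxy member.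

Does the charge on C6 at the transition state go along with the barrier here?

Among the ten members, in every pair that differs in both, the lower barrier in electronic energy above the separated molecules at ωB97M-V/def2-TZVP//B3LYP-D3(BJ)/def2-SVP in the gas phase goes with the less negative charge on C6 at the transition state; in fourteen further pairs the barrier differs though that charge does not.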